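Notes to self, nitrile oxide plus chloroacrolein, starting at the reactant end where every bond is still as drawn. The two partners are `Fc1ccccc1[C:4]#[N+:3][O-:5]` and `O=C[C:1](Cl)=[CH2:2]`. In the nitrile oxide, C4 carries the fluorophenyl ring and is triply bonded to N3, which bears the formal positive charge; O5 sits on N3 with the formal negative charge. In the alkene, C1 carries both the chlorine and the aldehyde group, and C2 is the plain methylene end. The product is `O=C[C@:1]1(Cl)[O:5][N:3]=[C:4](c2ccccc2F)[CH2:2]1`, a five-membered ring made of C1, C2, C4, N3 and O5.

Bookkeeping from the drawings. Two new bonds are needed: C4-C2 forms, and O5-C1 forms. C4-N3 drops to a double bond. C2-C1 drops to a single bond. So the oxygen ends up on the carbon that holds chlorine and the aldehyde group, and the methylene carbon ends up next to C4. At the saddle point the reacting atoms form a ring of five atoms, and the aldehyde carbonyl group is s-cis to the reacting C2-C1 double bond.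

Questions to carry along the path. Where do the atoms stand, and what is the energy, near the start of the stretch in which the bonds change? How high is the top? Where on the stretch does the top lie? Do the two new bonds change in step, or one after the other? Where do things stand at the product end?

Conventions, so I do not mix things up later: the level is B3LYP-D3(BJ)/def2-SVP in the gas phase and the energies are given in electronic energy, unless something else is named; a barrier is counted from the complex of the two partners. Also, the bond orders are of Wiberg's kind, in the IAO basis and the charges are IAO charges.

Now the walk. Look at the two gaps that must close, carbon to carbon and oxygen to carbon, near the reactant end: at 3% of the stretch of the path in which the bonds change the electronic energy at B3LYP-D3(BJ)/def2-SVP in the gas phase is 9.3 kcal/mol above the complex of the two partners, with C4-C2 at 2.50 Å (bond order 0.08), O5-C1 at 2.70 Å (0.04).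

Next thing to look at is the top of the profile. For the height, the calculation finds a barrier in electronic energy above the complex of the two partners at B3LYP-D3(BJ)/def2-SVP in the gas phase that comes to 14.0 kcal/mol. A single-point check on the same geometries yields a barrier in electronic energy above the complex of the two partners at ωB97M-V/def2-TZVP//B3LYP-D3(BJ)/def2-SVP in the gas phase that comes to 17.4 kcal/mol. As for its position, the transition state lies at 29% of the stretch of the path in which the bonds change.

Then the sequence question, which of the two ring-closing contacts goes when. Here along the path C4-C2 changes before O5-C1.

Last stop is the product end. What to look at there is the same pair of contacts, now as ring bonds of the heterocycle, and the energy relative to the starting complex: at 99% of the stretch of the path in which the bonds change the electronic energy at B3LYP-D3(BJ)/def2-SVP in the gas phase is 28.0 kcal/mol below the complex of the two partners, with C4-C2 at 1.52 Å (bond order 0.99), O5-C1 at 1.50 Å (0.89).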